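Which bonds have to change in `C[C:7]#[N+:8][CH-:1]/[C:9](C)=[N:3]/c1cccnc1>>C[c:7]1[n:8][cH:1][c:9](C)[n:3]1-c1cccnc1`? C7-N3 is the one new bond, and it closes the ring. C1-C9 rises to a double bond, and C9-N3 drops to a single bond. The triple bond C7-N8 is drawn as a double bond on the right. No bond breaks as drawn. The new ring has five atoms. The plus on N8 and the minus on C1, both formal charges of the left side, are gone on the right.

As drawn, from left to right, this step is a ring closure of a C-imidoyl nitrile ylide to an imidazole.

A sceptic asks two things of this drawing: how high is the barrier, and is the barrier of this saddle point a single quantity at all? What has to be fixed first is what is being counted: unless something else is named, an energy here is an electronic energy at ωB97M-V/def2-TZVP on geometries from B3LYP-D3(BJ)/def2-SVP in the gas phase, and a barrier is counted from the reactant at its lowest located minimum. On that footing the calculation finds a barrier in electronic energy above the reactant at its lowest located minimum at ωB97M-V/def2-TZVP//B3LYP-D3(BJ)/def2-SVP in the gas phase that comes to 0.9 kcal/mol.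

Bare electronic energy holds no vibrations. What does zero-point energy do to it? Going from electronic energy to electronic energy with zero-point energy at B3LYP-D3(BJ)/def2-SVP in the gas phase moves the barrier, counted from the reactant at its lowest located minimum, by 0.1 kcal/mol, which counts as about the same. The corrected value is a barrier in electronic energy with zero-point energy above the reactant at its lowest located minimum at ωB97M-V/def2-TZVP//B3LYP-D3(BJ)/def2-SVP in the gas phase that comes to 0.8 kcal/mol.

What has to be known about enthalpy? Here going from electronic energy to enthalpy at B3LYP-D3(BJ)/def2-SVP in the gas phase moves the barrier, counted from the reactant at its lowest located minimum, by 0.7 kcal/mol, which counts as about the same. The computed value is a barrier in enthalpy above the reactant at its lowest located minimum at ωB97M-V/def2-TZVP//B3LYP-D3(BJ)/def2-SVP in the gas phase that comes to 0.2 kcal/mol.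

And free energy? Going from electronic energy to free energy (harmonic, 1 atm) at B3LYP-D3(BJ)/def2-SVP in the gas phase raises the barrier, counted from the reactant at its lowest located minimum, by 1.1 kcal/mol. That leaves a barrier in free energy (harmonic, 1 atm) above the reactant at its lowest located minimum at ωB97M-V/def2-TZVP//B3LYP-D3(BJ)/def2-SVP in the gas phase that comes to 2.0 kcal/mol.

The soft vibrations need a closer look. The treatment of low modes after Grimme gives each vibration an entropy between that of a harmonic oscillator and that of a free rotor, closer to the rotor the softer the vibration, and it leaves zero-point energy and enthalpy harmonic. With that treatment the saddle point stands at a barrier in free energy (low modes after Grimme, 1 atm) above the reactant at its lowest located minimum at ωB97M-V/def2-TZVP//B3LYP-D3(BJ)/def2-SVP in the gas phase that comes to 1.5 kcal/mol.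

One question remains: what does the standard state change? The harmonic treatment gives a barrier in free energy (harmonic, 1 M) above the reactant at its lowest located minimum at ωB97M-V/def2-TZVP//B3LYP-D3(BJ)/def2-SVP in the gas phase that comes to 2.0 kcal/mol. The treatment after Grimme gives a barrier in free energy (low modes after Grimme, 1 M) above the reactant at its lowest located minimum at ωB97M-V/def2-TZVP//B3LYP-D3(BJ)/def2-SVP in the gas phase that comes to 1.5 kcal/mol.

Where does the step lead? The step shows a -55.4 kcal/mol reaction energy in electronic energy between the minima at the two ends of the path at B3LYP-D3(BJ)/def2-SVP in the gas phase. It also shows a -62.9 kcal/mol reaction energy in electronic energy between the minima at the two ends of the path at ωB97M-V/def2-TZVP//B3LYP-D3(BJ)/def2-SVP in the gas phase.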